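In `C[Si](C)(C)C[CH2:4][C:8](=O)[CH:9]=[N+:2]=[N-:1]>>C[Si](C)(C)C[CH2:4][CH:9]=[C:8]=O.[N:2]#[N:1]`, the bond to make is C4-C9, and the bonds to break are C4-C8 and C9-N2. As drawn, from left to right, this step is a Wolff rearrangement.

The reactant is a diazo ketone. Reading it from the left, a silicon atom carrying three methyl groups is joined to a methylene carbon, and that methylene is joined to C4, a second methylene. C4 thus bears two hydrogens, and its other neighbour is C8, the carbonyl carbon. C8 has no hydrogen: it is bonded to C4, to the carbonyl oxygen and to C9. C9 carries a single hydrogen and the diazo unit. In that unit, C9 is double-bonded to N2 and N2 is double-bonded to N1, with a formal plus charge on N2 and a formal minus charge on N1. The trimethylsilyl group stands on the methylene next to C4, and none of its bonds appears among those that change.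

Two molecules come out of the step. One is a ketene, in which C4 is bonded to C9 and C8-C9 rises to a double bond. C9 now bears C4, its hydrogen and C8, while C8 bears two double bonds, one to C9 and one to the oxygen. The other molecule is dinitrogen, in which N2-N1 is drawn as a triple bond.

Barriers from the reactant at its lowest located minimum, in electronic energy, in the gas phase, on geometries optimised at B3LYP-D3(BJ)/def2-SVP. The barrier of this step: 44.4 kcal/mol at B3LYP-D3(BJ)/def2-SVP; 37.3 kcal/mol at B3LYP-D3(BJ)/def2-TZVP; the move, -7.1 kcal/mol. Of its class 101 steps are computed alike: for them that move has a median of -5.7 kcal/mol, and eight of ten lie between -6.2 kcal/mol and -4.9 kcal/mol: this step lies under the lower end of that span. For a next step of this class computed alike: add the class's median to the barrier at B3LYP-D3(BJ)/def2-SVP and allow for 0.8 kcal/mol: in eight of ten or more of these steps the sum lay that near the barrier at B3LYP-D3(BJ)/def2-TZVP. For this step the sum did not come within the allowance: 38.7 kcal/mol, 1.4 kcal/mol from its barrier at B3LYP-D3(BJ)/def2-TZVP; without the median added the miss is 7.1 kcal/mol; this step is itself among the 101 steps counted.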